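The bonds to be made and broken in `COc1cccc([CH2:7][c:1]2[n:3][o:6][c:9](=O)[o:2]2)c1>>COc1cccc([CH2:7][N:3]=[C:1]=[O:2])c1.O=[C:9]=[O:6]` can be read off the labels. C7-N3 forms. C7-C1 breaks, N3-O6 breaks and C9-O2 breaks. C7 is the methylene carbon that carries the methoxyphenyl ring, and on the left it is joined to C1 of a five-membered ring built from C1, N3, O6, C9 and O2. On the right it is joined to N3, and the five-membered ring is gone. C1 stays joined to N3 and O2, and C1-O2 rises to a double bond. C9 keeps O6 and its carbonyl oxygen, and O6-C9 rises to a double bond.

The step drawn here, read from left to right, is a loss of carbon dioxide from a dioxazolone to an isocyanate (the Lossen type).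

How high is the barrier of this step? One saddle point can be quoted as several numbers, so which kind of energy is meant, and from which zero is it counted?

The level is ωB97M-V/def2-TZVP//B3LYP-D3(BJ)/def2-SVP in the gas phase and the energies are given in electronic energy, unless something else is named; a barrier is counted from the reactant at its lowest located minimum. The saddle point of this step carries a 42.4 kcal/mol barrier in electronic energy above the reactant at its lowest located minimum at ωB97M-V/def2-TZVP//B3LYP-D3(BJ)/def2-SVP in the gas phase.

Where does the barrier stand once the zero-point energy enters? The calculation has a 39.2 kcal/mol barrier in electronic energy with zero-point energy above the reactant at its lowest located minimum at ωB97M-V/def2-TZVP//B3LYP-D3(BJ)/def2-SVP in the gas phase. What does that correction amount to by itself? Going from electronic energy to electronic energy with zero-point energy at B3LYP-D3(BJ)/def2-SVP in the gas phase lowers the barrier, counted from the reactant at its lowest located minimum, by 3.2 kcal/mol.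

Enthalpy is the next kind of energy to settle. For this saddle point the calculation finds a 39.9 kcal/mol barrier in enthalpy above the reactant at its lowest located minimum at ωB97M-V/def2-TZVP//B3LYP-D3(BJ)/def2-SVP in the gas phase.

Next comes the quantity that enters the rate constant of a step: the work needed, at a given temperature and pressure, to carry the molecules up to the saddle point. This step has a 38.2 kcal/mol barrier in free energy (harmonic, 1 atm) above the reactant at its lowest located minimum at ωB97M-V/def2-TZVP//B3LYP-D3(BJ)/def2-SVP in the gas phase. The shift from the bare electronic energy can also be stated on its own: going from electronic energy to free energy (harmonic, 1 atm) at B3LYP-D3(BJ)/def2-SVP in the gas phase lowers the barrier, counted from the reactant at its lowest located minimum, by 4.2 kcal/mol.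

Two choices remain for this quantity. How are the low vibrational modes treated? A damped treatment of those modes brings a 38.4 kcal/mol barrier in free energy (low modes after Grimme, 1 atm) above the reactant at its lowest located minimum at ωB97M-V/def2-TZVP//B3LYP-D3(BJ)/def2-SVP in the gas phase. What of the standard state? The two treatments then stand at a 38.2 kcal/mol barrier in free energy (harmonic, 1 M) above the reactant at its lowest located minimum at ωB97M-V/def2-TZVP//B3LYP-D3(BJ)/def2-SVP in the gas phase and a 38.4 kcal/mol barrier in free energy (low modes after Grimme, 1 M) above the reactant at its lowest located minimum at ωB97M-V/def2-TZVP//B3LYP-D3(BJ)/def2-SVP in the gas phase.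

From where else can the count start? The reactant here is one molecule with no partner, and the path from the saddle point ends in a minimum of its own. That count comes to a 42.4 kcal/mol barrier in electronic energy above the minimum at the reactant end of the path at ωB97M-V/def2-TZVP//B3LYP-D3(BJ)/def2-SVP in the gas phase.

Where does the step lead? It leads to the isocyanate `COc1cccc(CN=C=O)c1` and carbon dioxide `O=C=O`. The step has a reaction energy of -44.0 kcal/mol in electronic energy between the minima at the two ends of the path at B3LYP-D3(BJ)/def2-SVP in the gas phase. It also has a reaction energy of -39.1 kcal/mol in electronic energy between the minima at the two ends of the path at ωB97M-V/def2-TZVP//B3LYP-D3(BJ)/def2-SVP in the gas phase.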